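`Fc1ccccc1[NH2+:5][BH3-:9].COC[N:8]=[CH2:4]`

The nitrogen N5 carries three things that matter here: an aryl ring with a fluorine on the carbon next to the point of attachment, the hydrogen H5, and the boron B9, which in turn carries H9. The other molecule has a methylene end, C4, double-bonded to N8, and N8 carries a methoxymethyl group. The reaction as drawn is `Fc1ccccc1[NH2+:5][BH3-:9].COC[N:8]=[CH2:4]>>Fc1ccccc1[NH:5][BH2:9].COC[NH:8][CH3:4]`. As drawn, from left to right, this step is a transfer of two hydrogens from an amine borane to an imine. H5-N8 and H9-C4 form, while H5-N5 and B9-H9 break, and C4-N8 drops to a single bond.

From these structures the forecaster pictured a hydridic and a protic hydrogen moving in a single cyclic transition state. The forecaster reasoned that the fluorinated aryl ring would make the H5-N5 bond acidic and the nitrogen-boron bond weak. It reasoned that the open carbon C4 would take hydride easily. The forecaster argued that hydride to carbon and proton to nitrogen would keep charge separation small, and that the barrier would stay below the cost of a single-hydrogen step. The forecaster expected a mildly downhill change at the amine borane, with its weak dative bond and its conjugated product. The forecaster expected saturation of the carbon-nitrogen double bond to be strongly downhill, and it reasoned that the two parts would leave the step clearly exothermic.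

How high is the climb? The setting, unless another is named: electronic energy, ωB97M-V/def2-TZVP//B3LYP-D3(BJ)/def2-SVP, the gas phase, with a barrier measured from the separated molecules. The calculation gives the step a barrier that comes to 9.4 kcal/mol above the separated molecules, in electronic energy at ωB97M-V/def2-TZVP//B3LYP-D3(BJ)/def2-SVP in the gas phase. The blind forecast of 14.0 kcal/mol for the barrier in electronic energy above the separated molecules at ωB97M-V/def2-TZVP//B3LYP-D3(BJ)/def2-SVP in the gas phase turned out 4.6 kcal/mol too high.

The first correction to the bare energy brings a barrier that comes to 7.5 kcal/mol above the separated molecules, in electronic energy with zero-point energy at ωB97M-V/def2-TZVP//B3LYP-D3(BJ)/def2-SVP in the gas phase. Next comes a barrier that comes to 6.9 kcal/mol above the separated molecules, in enthalpy at ωB97M-V/def2-TZVP//B3LYP-D3(BJ)/def2-SVP in the gas phase. A synthetic chemist looks to the free energy, and here the step shows a barrier that comes to 20.0 kcal/mol above the separated molecules, in free energy (harmonic, 1 atm) at ωB97M-V/def2-TZVP//B3LYP-D3(BJ)/def2-SVP in the gas phase. A different handling of the soft vibrations brings a barrier that comes to 21.1 kcal/mol above the separated molecules, in free energy (low modes after Grimme, 1 atm) at ωB97M-V/def2-TZVP//B3LYP-D3(BJ)/def2-SVP in the gas phase.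

The standard state says at what concentration each molecule is counted, and for dissolved molecules the convention is a molar concentration in place of a gas pressure. That choice brings a barrier that comes to 18.1 kcal/mol above the separated molecules, in free energy (harmonic, 1 M) at ωB97M-V/def2-TZVP//B3LYP-D3(BJ)/def2-SVP in the gas phase. With the soft vibrations handled the other way, the step shows a barrier that comes to 19.2 kcal/mol above the separated molecules, in free energy (low modes after Grimme, 1 M) at ωB97M-V/def2-TZVP//B3LYP-D3(BJ)/def2-SVP in the gas phase.

Each of these barriers counts from the separated molecules. There is a second place to begin the count. From there the step shows a barrier that comes to 20.0 kcal/mol above the complex of the two partners, in electronic energy at ωB97M-V/def2-TZVP//B3LYP-D3(BJ)/def2-SVP in the gas phase. The free energy from that same zero shows a barrier that comes to 19.0 kcal/mol above the complex of the two partners, in free energy (harmonic, 1 atm) at ωB97M-V/def2-TZVP//B3LYP-D3(BJ)/def2-SVP in the gas phase.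

Now to where the step leads. The path ends with a reaction energy of -30.3 kcal/mol between the minima at the two ends of the path, in electronic energy at ωB97M-V/def2-TZVP//B3LYP-D3(BJ)/def2-SVP in the gas phase. The optimisation gives a reaction energy of -29.8 kcal/mol between the minima at the two ends of the path, in electronic energy at B3LYP-D3(BJ)/def2-SVP in the gas phase. The two sides show a reaction energy of -35.9 kcal/mol between the separate, relaxed molecules of the two sides, in electronic energy at ωB97M-V/def2-TZVP//B3LYP-D3(BJ)/def2-SVP in the gas phase. The blind forecast of -28.0 kcal/mol for the reaction energy in electronic energy between the separate, relaxed molecules of the two sides at ωB97M-V/def2-TZVP//B3LYP-D3(BJ)/def2-SVP in the gas phase turned out 7.9 kcal/mol too high.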